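The reactant, `C[Se@:8](=[O:9])[CH:1]1CC(CC#N)(CC#N)[CH2:4]1`, is built on a four-membered carbon ring. Ring carbon C1 is bonded to the selenium atom Se8, which carries a methyl group and the oxygen O9, drawn with a double bond. Next to C1 in the ring stands C4, a methylene carbon, and one of its two hydrogens is called H4 here. The other ring neighbour of C1 is a second methylene group. The ring carbon across from C1 holds two cyanomethyl groups, each a methylene carbon joined to a cyano group. The step as drawn reads `C[Se@:8](=[O:9])[CH:1]1CC(CC#N)(CC#N)[CH2:4]1>>C[Se:8][OH:9].N#CCC1(CC#N)C[CH:1]=[CH:4]1`. As drawn, from left to right, this step is a selenoxide syn elimination. Two molecules stand on the right: `C[Se:8][OH:9]`, where O9 carries the former H4 and Se8 keeps its methyl group, and `N#CCC1(CC#N)[CH:4]=[CH:1]C1`, which keeps the ring and both cyanomethyl groups. Comparing the two sides gives the changes in bonding: H4-O9 forms, H4-C4 breaks, C1-Se8 breaks, Se8-O9 drops to a single bond, and C4-C1 rises to a double bond. H4 thus moves from carbon to oxygen, and selenium parts from the ring. The drawing leaves open the height of the barrier and the timing of the changes at H4.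

The setting, unless another is named: electronic energy, B3LYP-D3(BJ)/def2-SVP, the gas phase, with a barrier measured from the minimum at the reactant end of the path. Charges are IAO charges and bond orders are Wiberg bond orders in the IAO basis. Along the path the bonds change in one stage. The atoms to watch along the path are H4, C4, O9 and Se8. Once 3% of the stretch of the path in which the bonds change lies behind, the electronic energy at B3LYP-D3(BJ)/def2-SVP in the gas phase has come to 6.0 kcal/mol above the minimum at the reactant end of the path; H4-O9 measures 1.95 Å (bond order 0.06), H4-C4 measures 1.11 Å (0.89), C1-Se8 measures 2.16 Å (0.78). Where does the transition state lie? The transition state lies at 40% of the stretch of the path in which the bonds change. This saddle point presents a barrier that comes to 23.1 kcal/mol in electronic energy above the minimum at the reactant end of the path at B3LYP-D3(BJ)/def2-SVP in the gas phase. Beside it stands a barrier that comes to 29.9 kcal/mol in electronic energy above the minimum at the reactant end of the path at ωB97M-V/def2-TZVP//B3LYP-D3(BJ)/def2-SVP in the gas phase. Do H4-C4 and H4-O9 change together or one after the other? Along the path H4-C4 and H4-O9 change together. At the transition state, H4-C4 and H4-O9 are about equally far along. How far have the three forming and breaking bonds come at the transition state? The three forming and breaking bonds have made 51% of their change in bond order at the transition state, on average: by that measure (under 40% early, over 60% late) it is central; where it lies on the way, in per cent of the stretch, is another measure. Where does each bond reach the midpoint of its change? H4-C4 reaches half of its change at 39% of the stretch of the path in which the bonds change, H4-O9 reaches half of its change at 40% of that stretch, and C1-Se8 reaches half of its change at 41% of that stretch. The next point to read again concerns H4, C4, O9 and Se8. Once 99% of the stretch of the path in which the bonds change lies behind, the electronic energy at B3LYP-D3(BJ)/def2-SVP in the gas phase has come to 9.1 kcal/mol above the minimum at the reactant end of the path; H4-O9 measures 0.98 Å (bond order 0.81), H4-C4 measures 1.97 Å (0.06), C1-Se8 measures 2.94 Å (0.08). The point at 99% of that stretch is not the path's end: its energy stands 4.8 kcal/mol above the minimum at the product end of the path. Overall the step carries a reaction energy of 4.3 kcal/mol in electronic energy between the minima at the two ends of the path at B3LYP-D3(BJ)/def2-SVP in the gas phase.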